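Student: How high is the barrier for splitting `[H]/N=C(/N)C(C)C#N` into `CC=C=N` and `N#CN`, and what does the transition state look like?

Let me begin with what the forecaster could see, and what not. It had the drawn structures, the list of bonds that change, the method and the medium. It had no energy, no distance and no bond order from the calculation. With labels on the reacting atoms the step is `[H]/N=[C:9](/[NH2:4])[CH:8](C)[C:3]#N>>C[CH:8]=[C:9]=N.N#[C:3][NH2:4]`. The amino nitrogen N4 sits on the amidine carbon C9. The neighbouring carbon C8 bears a methyl group and the cyano carbon C3. In the products N4 is attached to C3, so N4-C3 forms. C8-C3 breaks and C9-N4 breaks. The atoms C8, C9, N4 and C3 make up the ring of four atoms at the transition state.

From these structures the forecaster reasoned as follows. It thought that a shift through such a small ring should be costly, because the new bond would have to form at an angle poorly suited to the orbitals involved. It reasoned that the amidine would give up its own stabilisation before the cyanamide could gain any. The forecaster expected some help from the cyano carbon and from the methyl group on C8. It argued that breaking a carbon-carbon bond should still keep the barrier high. The forecaster judged the two products to be less stable than the starting amidine, so it expected the reaction to cost energy. To the forecaster that cost should push the transition state toward the product side. It therefore expected a stretched C9-N4 bond there, and it expected the new N4-C3 bond to be fairly well formed.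

Now to the optimised structures, starting with geometry. The new bond comes to an N4-C3 distance of 1.45 Å at the transition state, on its way to an N4-C3 distance of 1.34 Å at the product end of the path. On this distance, the blind forecast of 1.78 Å for N4-C3 at the transition state came out 0.33 Å too long. The bond from the amidine carbon to the amino nitrogen starts with a C9-N4 distance of 1.37 Å at the reactant end of the path. At the saddle point the calculation finds a C9-N4 distance of 1.56 Å at the transition state. The forecast of 1.98 Å for C9-N4 came out 0.42 Å too long. The third bond, between C8 and the cyano carbon, goes from a C8-C3 distance of 1.47 Å at the reactant end of the path to a C8-C3 distance of 2.25 Å at the transition state.

Distances tell one part of the story, and bond orders tell how far each bond has come. A word on definitions: by bond order is meant the Wiberg bond order in the IAO basis, by charge the IAO charge, at B3LYP-D3(BJ)/def2-SVP. Counted this way, N4-C3 has made 74% of its change in bond order at the transition state, and C8-C3 has made 75% of its change in bond order. For the remaining bond, C9-N4 has made 35% of its change in bond order. The bond between C8 and C9, which becomes part of the ketenimine, has a C8-C9 bond order of 1.27. As for the ring as a whole, on average the three forming and breaking bonds stand at 61% of their change in bond order. Where the saddle point lies along the path is the next question: the blind forecast that the transition state would be late holds: this is a late transition state.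

Your question about the height is left. For the energies, the level is ωB97M-V/def2-TZVP//B3LYP-D3(BJ)/def2-SVP in the gas phase and the energies are given in electronic energy, unless something else is named; a barrier is counted from the minimum at the reactant end of the path. The two ends of the path are separated by a 35.5 kcal/mol reaction energy in electronic energy between the minima at the two ends of the path at ωB97M-V/def2-TZVP//B3LYP-D3(BJ)/def2-SVP in the gas phase. Two other functionals were tried on the same geometries, and one of them yields a 92.1 kcal/mol barrier in electronic energy above the minimum at the reactant end of the path at B3LYP-D3(BJ)/def2-SVP in the gas phase. The second yields a 95.8 kcal/mol barrier in electronic energy above the minimum at the reactant end of the path at M06-2X/def2-TZVP//B3LYP-D3(BJ)/def2-SVP in the gas phase. The reference method puts a 96.5 kcal/mol barrier in electronic energy above the minimum at the reactant end of the path at ωB97M-V/def2-TZVP//B3LYP-D3(BJ)/def2-SVP in the gas phase in front of the fragmentation. Concerning that height, the blind forecast of 50.0 kcal/mol for the barrier in electronic energy above the minimum at the reactant end of the path at ωB97M-V/def2-TZVP//B3LYP-D3(BJ)/def2-SVP in the gas phase came out 46.5 kcal/mol too low.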